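`COc1ccccc1[N:6]=[N+:9]=[N-:5].C1[CH:8]=[CH:3]1`

Start with what hangs on the reacting atoms. On the azide side, N6 is the nitrogen joined to the aromatic ring, and the ring carbon next to that attachment carries a methoxy group, placing it ortho to the azide chain. N9 is the middle nitrogen of the chain, drawn with a formal plus charge. N5 is the terminal nitrogen, drawn with a formal minus charge and bonded to N9 alone. On the other side, C8 and C3 are the two alkene carbons of a three-membered ring. Each has one hydrogen, and the third ring carbon, a methylene, is bonded to both, so C8 and C3 carry the same groups as drawn. The step as drawn: `COc1ccccc1[N:6]=[N+:9]=[N-:5].C1[CH:8]=[CH:3]1>>COc1ccccc1[N:6]1[N:9]=[N:5][C@H:3]2C[C@@H:8]12`. The step drawn here, read from left to right, is a 1,3-dipolar cycloaddition of an azide to an alkene.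

Now the pairing of the ends. N6, the end with the aromatic ring, is joined to C8, and the terminal N5 is joined to C3: N6-C8 and N5-C3 are the two new bonds. C8-C3 drops to a single bond, and N6-N9 drops to a single bond. N9 and N5 are drawn with a double bond between them on both sides of the arrow, and the formal charges are gone from the product. At the saddle point the reacting atoms N6, N9, N5, C3 and C8 form a ring of five atoms.

New in the product is a five-membered ring that shares C8 and C3 with the three-membered ring. N6 now bears the aromatic ring, N9 and C8, and C8 and C3 are both drawn as stereocentres, each with one hydrogen, the methylene and one ring nitrogen.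

Geometries from B3LYP-D3(BJ)/def2-SVP; on them electronic energies in the gas phase, barriers from the separated molecules. 8.8 kcal/mol at B3LYP-D3(BJ)/def2-SVP, 11.3 kcal/mol at B3LYP-D3(BJ)/def2-TZVP: this step's barrier moves by +2.5 kcal/mol between the two. In its class, 443 steps computed alike, the same change comes to +4.2 kcal/mol in the median and to between +3.4 kcal/mol and +5.3 kcal/mol in eight of ten: this step lies under the lower end of that span. Add the class's median to a barrier at B3LYP-D3(BJ)/def2-SVP: in eight of ten or more of these steps the sum lay within 1.1 kcal/mol of the barrier at B3LYP-D3(BJ)/def2-TZVP; on a next step of the class allow for as much. Tried on this step: 13.0 kcal/mol expected, 11.3 kcal/mol found at B3LYP-D3(BJ)/def2-TZVP: off by 1.7 kcal/mol, outside the allowance.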